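The bonds to account for in `C1C[C:4]([CH3:2])=[C:3]([N-:5][N+:10]#[C:8]C2CC2)C1>>C1C[C:4](=[CH2:2])/[C:3](=[N:5]\[N:10]=[CH:8]\C2CC2)C1` are H2-C8, which forms, and H2-C2, which breaks. One hydrogen moves, from the methyl carbon C2 to the carbon C8 that carries the cyclopropyl ring. The rest of the molecule has to reshuffle to suit. C2-C4 rises to a double bond, C3-N5 rises to a double bond, and C4-C3 drops to a single bond. N10-C8 is drawn triple on the left and double on the right. The charges drawn on N5 and N10 are gone on the right, while the five-membered carbon ring and the cyclopropyl ring both stay in place.

The step drawn here, read from left to right, is a [1,6] shift of hydrogen from a methyl group, cis to the dipole on the far carbon of the vinyl group, to the nitrile carbon of an N-vinyl nitrile imine, giving an azine. This shift is one of two rival steps of this nitrile imine, and this calculation does not show it to beat the other, ring closure to a 4H-pyrazole.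

What I want from a computed result is one number for the climb. How high is it, and which number do I quote when several are on offer? Does the answer move with the kind of energy? Does it move with the point where the count starts?

For the baseline, here the level is ωB97M-V/def2-TZVP//B3LYP-D3(BJ)/def2-SVP in the gas phase, energies are told in electronic energy and a barrier is measured from the reactant at its lowest located minimum, save where something else is named. The bare electronic energy gives a 27.3 kcal/mol barrier at ωB97M-V/def2-TZVP//B3LYP-D3(BJ)/def2-SVP in the gas phase, in electronic energy, above the reactant at its lowest located minimum. With zero-point energy in the count, the saddle point stands at a 24.6 kcal/mol barrier at ωB97M-V/def2-TZVP//B3LYP-D3(BJ)/def2-SVP in the gas phase, in electronic energy with zero-point energy, above the reactant at its lowest located minimum.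

The enthalpy of activation is the heat taken up in going from the reactant to the saddle point at constant pressure, thermal motion included. In enthalpy, the calculation has a 23.7 kcal/mol barrier at ωB97M-V/def2-TZVP//B3LYP-D3(BJ)/def2-SVP in the gas phase, in enthalpy, above the reactant at its lowest located minimum. The geometry method can also be asked on its own about this change in the kind of energy. At B3LYP-D3(BJ)/def2-SVP in the gas phase, enthalpy in place of electronic energy lowers the barrier, counted from the reactant at its lowest located minimum, by 3.6 kcal/mol.

Free energy is the figure I reach for when planning, and here it comes to a 26.2 kcal/mol barrier at ωB97M-V/def2-TZVP//B3LYP-D3(BJ)/def2-SVP in the gas phase, in free energy (harmonic, 1 atm), above the reactant at its lowest located minimum. Treating the low modes differently brings a 25.8 kcal/mol barrier at ωB97M-V/def2-TZVP//B3LYP-D3(BJ)/def2-SVP in the gas phase, in free energy (low modes after Grimme, 1 atm), above the reactant at its lowest located minimum. Then there is the standard state. Switching it on the first of those two figures gives a 26.2 kcal/mol barrier at ωB97M-V/def2-TZVP//B3LYP-D3(BJ)/def2-SVP in the gas phase, in free energy (harmonic, 1 M), above the reactant at its lowest located minimum. Switching it on the second gives a 25.8 kcal/mol barrier at ωB97M-V/def2-TZVP//B3LYP-D3(BJ)/def2-SVP in the gas phase, in free energy (low modes after Grimme, 1 M), above the reactant at its lowest located minimum.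

Now the starting point of the count. The left side holds one molecule, so there are no partners to separate. The path itself begins at a minimum of its own. The step has a 24.4 kcal/mol barrier at ωB97M-V/def2-TZVP//B3LYP-D3(BJ)/def2-SVP in the gas phase, in electronic energy, above the minimum at the reactant end of the path.

Where does the step lead? The step shows a -22.0 kcal/mol reaction energy at B3LYP-D3(BJ)/def2-SVP in the gas phase, in electronic energy, between the minima at the two ends of the path. The step also shows a -28.1 kcal/mol reaction energy at ωB97M-V/def2-TZVP//B3LYP-D3(BJ)/def2-SVP in the gas phase, in electronic energy, between the minima at the two ends of the path.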